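Start with the reaction as drawn, and read the groups off it: `CCO[C@@H](C)[CH:4]=[O+:6][BH3-:1]>>CCO[C@@H](C)[CH2:4][O:6][BH2:1]`. What sits on the carbon C4? One hydrogen, the double bond to O6, and a neighbouring carbon that carries a methyl group, an ethoxy group and one hydrogen of its own. That neighbouring carbon is a stereocentre, and you can check that its drawn configuration is the same on both sides of the arrow. The oxygen of the ethoxy group is separated from C4 by that one neighbouring carbon. What sits on the boron B1? Three hydrogens, H1 among them, and the oxygen O6. Notice the formal charges on the left: a plus on O6, which has three bonds, and a minus on B1, which has four. These two charged atoms are bonded to each other, and the molecule as a whole is neutral.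

As drawn, from left to right, this step is a hydride shift from boron to carbon in the Lewis adduct of a borane and a carbonyl compound.

Now walk through it atom by atom. Which bonds must change? H1 starts on B1 and ends on C4: one bond forms, H1-C4, and one breaks, B1-H1. The oxygen O6 keeps both its neighbours, C4 and B1. C4-O6 drops to a single bond. B1-O6 is drawn single on both sides of the arrow.

What do you have on the right? Here is the product alone: `[BH2:1][O:6][CH2:4][C@H](C)OCC`. C4 now carries two hydrogens, its own and the former H1, and remains attached to the same neighbouring carbon, which makes it a methylene group tied to O6. B1 carries two hydrogens and O6, which gives it three bonds. O6 has two single bonds, one to each neighbour. Both formal charges are gone. And the methyl and ethoxy groups? Their bonds are drawn alike on both sides, and neither group takes part in any drawn change.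

You now know both ends of the path. Where between these two structures does the saddle point lie, and how does this step stand among others of its class?

Energies are electronic, at B3LYP-D3(BJ)/def2-SVP in the gas phase, counted from the minimum at the reactant end of the path; how far a bond has come means the share made of its change in Wiberg bond order between the path's two ends. This step's barrier is 15.3 kcal/mol and its reaction energy -39.2 kcal/mol. The saddle point has H1-C4 at 2.05 Å (bond order 0.07) and B1-H1 at 1.25 Å (bond order 0.86). There the two forming and breaking bonds have come 10% of their way on the mean; in its class, 238 steps computed alike, the median is 9% and eight of ten lie between 5% and 13%: this step lies inside that span. Halved at the median of their reaction energies, -37.7 kcal/mol, these steps show a median of 11% at the saddle points of the more downhill half and of 8% in the other half: 3 points apart, the more downhill half the further along, but step by step the tie is weak (a correlation of -0.25 between reaction energy and progress; short of -0.50): in this class the two halves do not part clearly; this step is of the more downhill half. Beside two other classes computed alike, from the most downhill on, each with its median reaction energy and the median of how far the bonds have come at its saddle points: this step's own class, 238 steps: -37.7 kcal/mol, 9%; 30 steps of the kind a gas-phase four-centre addition of a single alcohol molecule across the carbonyl group of a ketene: -10.6 kcal/mol, 49%; 81 steps of the kind a 1,5-electrocyclisation of a vinyldiazo compound to a 3H-pyrazole: -4.2 kcal/mol, 41%. In this step's class the bonds have come within 4 points of the class's median in eight of ten or more of the steps: so much to allow for on a next step of the class. At the more reliable ωB97M-V/def2-TZVP the median reaction energy for the 1,5-electrocyclisation of a vinyldiazo compound to a 3H-pyrazole would be about -11 kcal/mol in place of -4.2 kcal/mol.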